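Here is my step, as drawn: `Fc1cccc([N:5]=[N+:9]=[N-:1])c1.COC[C:7]#[CH:8]>>COC[c:7]1[n:5](-c2cccc(F)c2)[n:9][n:1][cH:8]1`.

Two bonds have to be made: N5-C7 and N1-C8. No bond is drawn as breaking outright. I read the ends next. N5 carries the fluorophenyl ring and N1 is the terminal nitrogen of the azide. C7 carries the methoxymethyl group and C8 is the terminal alkyne carbon with its hydrogen. So N5 goes to the substituted carbon, N1 goes to the terminal carbon, and the aryl and methoxymethyl groups end up on neighbouring ring atoms. C7-C8 is a triple bond on the left and a ring bond on the right. N9-N1 belongs to the azide chain on the left and to the ring on the right. The product has a five-membered ring with three nitrogens in a row.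

As drawn, from left to right, this step is a 1,3-dipolar cycloaddition of an azide to an alkyne.

I fix the structures before I touch any energy. The saddle point and the minima on both sides are optimised at B3LYP-D3(BJ)/def2-SVP. Every other level is a single point on those geometries. Two questions are open. How high is this saddle point at each level? What reaction energy comes with each?

Read every energy as electronic energy at B3LYP-D3(BJ)/def2-SVP in the gas phase unless the sentence names something else, and every barrier as measured from the separated molecules. I start at the geometry's own level, which has a barrier of 12.7 kcal/mol above the separated molecules, in electronic energy at B3LYP-D3(BJ)/def2-SVP in the gas phase. The first single point carries a barrier of 16.8 kcal/mol above the separated molecules, in electronic energy at B3LYP/6-31G(d)//B3LYP-D3(BJ)/def2-SVP in the gas phase. The second keeps that basis set and carries a barrier of 10.7 kcal/mol above the separated molecules, in electronic energy at B3LYP-D3(BJ)/6-31G(d)//B3LYP-D3(BJ)/def2-SVP in the gas phase. The third has a new functional and a new basis set, and it carries a barrier of 18.8 kcal/mol above the separated molecules, in electronic energy at ωB97M-V/def2-TZVP//B3LYP-D3(BJ)/def2-SVP in the gas phase.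

Now the right side of the arrow, in the same order. I begin with a reaction energy between the separate, relaxed molecules of the two sides, in electronic energy at B3LYP-D3(BJ)/def2-SVP in the gas phase that comes to -74.1 kcal/mol. The first single point brings a reaction energy between the separate, relaxed molecules of the two sides, in electronic energy at B3LYP/6-31G(d)//B3LYP-D3(BJ)/def2-SVP in the gas phase that comes to -68.6 kcal/mol. The second brings a reaction energy between the separate, relaxed molecules of the two sides, in electronic energy at B3LYP-D3(BJ)/6-31G(d)//B3LYP-D3(BJ)/def2-SVP in the gas phase that comes to -76.1 kcal/mol. The third brings a reaction energy between the separate, relaxed molecules of the two sides, in electronic energy at ωB97M-V/def2-TZVP//B3LYP-D3(BJ)/def2-SVP in the gas phase that comes to -73.2 kcal/mol.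

I go back to the saddle point and set each single point against the geometry's own level. I take the first one now: with B3LYP-D3(BJ)/def2-SVP as the reference, B3LYP/6-31G(d)//B3LYP-D3(BJ)/def2-SVP gives a barrier, counted from the separated molecules, that is 4.1 kcal/mol higher, in electronic energy in the gas phase. On to the second: with B3LYP-D3(BJ)/def2-SVP as the reference, B3LYP-D3(BJ)/6-31G(d)//B3LYP-D3(BJ)/def2-SVP gives a barrier, counted from the separated molecules, that is 2.0 kcal/mol lower, in electronic energy in the gas phase. I finish with the third: with B3LYP-D3(BJ)/def2-SVP as the reference, ωB97M-V/def2-TZVP//B3LYP-D3(BJ)/def2-SVP gives a barrier, counted from the separated molecules, that is 6.1 kcal/mol higher, in electronic energy in the gas phase.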